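`CO[C:9](=O)[C@:1]1(C)[CH:7]=[CH:3][C:2](C(C)=O)=[CH:6]1`

Look at C1 in the drawing. This carbon of a five-membered ring carries a methyl group and the ester carbon C9, and its ring neighbours are C6 and C7. C6 is joined to C2, which bears an acetyl group. Here is the step: `CO[C:9](=O)[C@:1]1(C)[CH:7]=[CH:3][C:2](C(C)=O)=[CH:6]1>>CO[C:9](=O)[C@@H:6]1[C:1](C)=[CH:7][CH:3]=[C:2]1C(C)=O`. The step drawn here, read from left to right, is a [1,5]-sigmatropic shift of an acyl group around a cyclopentadiene ring.

Which bonds must change? The C9-C1 bond breaks and a new C9-C6 bond forms. Around the ring, C1-C7 and C2-C3 each rise to a double bond, while C6-C2 and C3-C7 each drop to a single bond.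

What height would you guess for this climb? The forecaster reasoned that a carbonyl-bearing group should shift more easily than a hydrogen or an alkyl group. It reasoned that the carbon-oxygen pi system of the ester could interact with the diene in the transition state. The forecaster expected the acetyl group on C2 to add to the barrier.

And the energy of the whole step? The forecaster judged that the product should be the more stable isomer. It reasoned that the methyl group should sit better on the alkene carbon C1. It reasoned that C1 should also shed the burden of two large groups. The step should therefore release energy.

Now to the numbers. The setting, unless another is named: electronic energy, ωB97M-V/def2-TZVP//B3LYP-D3(BJ)/def2-SVP, the gas phase, with a barrier measured from the reactant at its lowest located minimum. The calculation gives a barrier of 28.4 kcal/mol at ωB97M-V/def2-TZVP//B3LYP-D3(BJ)/def2-SVP in the gas phase, in electronic energy, above the reactant at its lowest located minimum. The blind forecast of 22.0 kcal/mol for the barrier in electronic energy above the reactant at its lowest located minimum at ωB97M-V/def2-TZVP//B3LYP-D3(BJ)/def2-SVP in the gas phase proved 6.4 kcal/mol too low.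

Can you start the count elsewhere? The path has its own minimum on the reactant side, a second place to begin. From there you read a barrier of 26.9 kcal/mol at ωB97M-V/def2-TZVP//B3LYP-D3(BJ)/def2-SVP in the gas phase, in electronic energy, above the minimum at the reactant end of the path.

What happens when you change the method? Keeping the structures of the saddle point and of the minima on both sides as B3LYP-D3(BJ)/def2-SVP gave them, the barrier in electronic energy above the reactant at its lowest located minimum in the gas phase is 25.6 kcal/mol at B3LYP-D3(BJ)/def2-SVP, 25.6 kcal/mol at B3LYP/6-31G(d), 26.2 kcal/mol at M06-2X/6-31G(d), 23.8 kcal/mol at PBE0-D3(BJ)/def2-SVP and 28.4 kcal/mol at ωB97M-V/def2-TZVP. Take the shifts one at a time. Going from B3LYP-D3(BJ)/def2-SVP to B3LYP/6-31G(d)//B3LYP-D3(BJ)/def2-SVP, in electronic energy in the gas phase, moves the barrier, counted from the reactant at its lowest located minimum, by 0.0 kcal/mol: the two values count as about the same. Next, going from B3LYP-D3(BJ)/def2-SVP to M06-2X/6-31G(d)//B3LYP-D3(BJ)/def2-SVP, in electronic energy in the gas phase, moves the barrier, counted from the reactant at its lowest located minimum, by 0.6 kcal/mol: the two values count as about the same. Then, going from B3LYP-D3(BJ)/def2-SVP to PBE0-D3(BJ)/def2-SVP//B3LYP-D3(BJ)/def2-SVP, in electronic energy in the gas phase, lowers the barrier, counted from the reactant at its lowest located minimum, by 1.8 kcal/mol.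

Now put a continuum around the molecule. The barrier, counted from the reactant at its lowest located minimum, moves by 0.1 kcal/mol on the way from the gas phase into a conductor-like polarizable continuum model of toluene, at B3LYP-D3(BJ)/def2-SVP, in electronic energy: the two values count as about the same. Likewise, the barrier, counted from the reactant at its lowest located minimum, moves by 0.1 kcal/mol on the way from the gas phase into the SMD (solvation model based on density) continuum model of toluene, at B3LYP-D3(BJ)/def2-SVP, in electronic energy: the two values count as about the same. Switch to the other solvent. The barrier, counted from the reactant at its lowest located minimum, moves by 0.2 kcal/mol on the way from the gas phase into a conductor-like polarizable continuum model of acetonitrile, at B3LYP-D3(BJ)/def2-SVP, in electronic energy: the two values count as about the same. Likewise, the barrier, counted from the reactant at its lowest located minimum, moves by 0.2 kcal/mol on the way from the gas phase into the SMD (solvation model based on density) continuum model of acetonitrile, at B3LYP-D3(BJ)/def2-SVP, in electronic energy: the two values count as about the same.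

Where does the step lead? The calculation finds a reaction energy of -7.2 kcal/mol at ωB97M-V/def2-TZVP//B3LYP-D3(BJ)/def2-SVP in the gas phase, in electronic energy, between the minima at the two ends of the path. You also get a reaction energy of -8.8 kcal/mol at B3LYP-D3(BJ)/def2-SVP in the gas phase, in electronic energy, between the minima at the two ends of the path. Next comes a reaction energy of -5.7 kcal/mol at ωB97M-V/def2-TZVP//B3LYP-D3(BJ)/def2-SVP in the gas phase, in electronic energy, between the reactant and the product, each at its lowest located minimum. The blind forecast of -3.0 kcal/mol for the reaction energy in electronic energy between the reactant and the product, each at its lowest located minimum at ωB97M-V/def2-TZVP//B3LYP-D3(BJ)/def2-SVP in the gas phase proved 2.7 kcal/mol too high.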